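`CC(C)(C)[N:5]=[N+:2]=[N-:4].C[C:9]#[C:6]Br>>CC(C)(C)[n:5]1[n:2][n:4][c:9](C)[c:6]1Br`

`c1ccc(C[N:5]=[N+:2]=[N-:4])cc1.C[C:9]#[C:6]Br>>C[c:9]1[n:4][n:2][n:5](Cc2ccccc2)[c:6]1Br`

The two reactions drawn here belong to one class: read from left to right, each is a 1,3-dipolar cycloaddition of an azide to an alkyne.

One group separates the tert-butyl member from the benzyl member: the group on N5. In the tert-butyl member, N5 carries a carbon that bears three methyl groups. In the benzyl member, N5 carries a methylene carbon bonded to a phenyl ring. Each azide is a chain of three nitrogens, N5, N2 and N4, drawn with a double bond N5-N2, a double bond N2-N4, a formal plus charge on N2 and a formal minus charge on N4. The partner in both reactions is one and the same alkyne: C6 and C9 are joined by a triple bond, with a bromine on C6 and a methyl group on C9. Two bonds form, N5-C6 and N4-C9, and no bond breaks: the nitrogen chain and the C6-C9 unit both stay whole and become part of the new ring. A new bond forms at N5. The changed group sits directly on that reacting atom. Each product is a triazole, a five-membered ring of N5, N2, N4, C9 and C6, with the bromine on C6, the methyl group on C9 and the member's own group on N5.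

The barriers are told at B3LYP-D3(BJ)/def2-SVP, in the gas phase, all of them; either member's barrier starts from the separated molecules; gaps of 1.0 kcal/mol or less are left uncalled; one set of geometries, from B3LYP-D3(BJ)/def2-SVP, serves both kinds of energy, and the harmonic frequencies come from there too; a free energy here means 298.15 K and an ideal gas at 1 atm for every molecule; from two separated molecules a barrier in free energy also counts the free motion that is lost when the two move as one at the saddle point, which the electronic energy leaves out.

The tert-butyl member comes to a barrier of 16.3 kcal/mol in electronic energy, the benzyl member to one of 13.8 kcal/mol; the benzyl member's is the lower by 2.5 kcal/mol.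

In free energy the barrier is 28.5 kcal/mol for the tert-butyl member and 26.2 kcal/mol for the benzyl member; between the two lies a gap of 2.3 kcal/mol, the benzyl member being the lower.

The change from electronic energy to free energy moves the tert-butyl member's barrier by +12.2 kcal/mol and the benzyl member's by +12.4 kcal/mol: the gap (the benzyl member's barrier less the tert-butyl member's) goes from -2.5 kcal/mol to -2.3 kcal/mol and so moves by 0.2 kcal/mol.

Taking the counted pairs of the class together, 420 pairs of 327 reactions, a gap moves by 0.5 kcal/mol in the median where a barrier moves by 12.5 kcal/mol (sizes alone), and by 1.0 kcal/mol or less in eight pairs of ten; the order that is called in electronic energy, in 226 pairs, stands in free energy in 165, is turned round in 3 and is too close to call in 58; this pair is one of those counted.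

With a further pair of the class in view, the estimate of the gap in free energy is the gap in electronic energy, to within 1.0 kcal/mol in eight cases of ten; a single barrier is another matter: its median move, 12.5 kcal/mol, is at least twice the gap's, 0.5 kcal/mol; what is counted is how the change of the kind of energy carries through a pair, not the error of the harmonic treatment.

For this pair the gap's move is 0.2 kcal/mol: within the 1.0 kcal/mol of eight in ten; the benzyl member has the lower barrier in electronic energy and in free energy alike: the order holds.

How often such an estimate holds was counted on some computed cases of the class; for further cases it may hold less often.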